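The 4-pyridyl member: `C[C:1](=[O:4])[C@@H:9](c1ccncc1)[SiH:8](C)C>>C/[C:1]([O:4][SiH:8](C)C)=[CH:9]/c1ccncc1`. The dimethoxymethyl member: `COC(OC)[C@@H:9]([C:1](C)=[O:4])[SiH:8](C)C>>COC(OC)/[CH:9]=[C:1](/C)[O:4][SiH:8](C)C`. The pair shown is made of two reactions of a single class: each time, from left to right as drawn, a 1,3-shift of a silyl group from carbon to oxygen.

Single change first: the group on C9. In the 4-pyridyl member C9 carries a pyridine ring, joined through the ring carbon opposite the nitrogen; in the dimethoxymethyl member it carries a carbon bearing two methoxy groups and one hydrogen.

Left-hand side, both members: a ketone. C1 holds a methyl group and a double bond to O4, and its neighbour C9 holds a hydrogen, the changed group and the dimethylsilyl group through Si8. Right-hand side, both members: a silyl enol ether, with the silicon on oxygen.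

Bonds, same for both: the right-hand side has Si8-O4, absent on the left. Si8-C9 is gone. C1-O4 drops to a single bond, and C9-C1 rises to a double bond.

Where the group sits: directly on C9 on both sides, and C9 is one of the atoms whose bonds change. On the left, Si8 shares C9 with the group. On the right, Si8 stands on O4, at the other end of the chain from C9 through C1 to O4.

Right-hand side less left-hand side, taken between the reactant and the product, each at its lowest located minimum: that is either member's reaction energy; structures are not part of the comparison: reactants and products are the gas-phase ones in both media; which member has the lower, that is the more negative, reaction energy is said only for differences above 1.0 kcal/mol; the level B3LYP-D3(BJ)/def2-SVP and electronic energy are common to the four reaction energies. The 4-pyridyl member has a reaction energy of -10.5 kcal/mol in the gas phase, the dimethoxymethyl member one of -6.8 kcal/mol; the two differ by 3.7 kcal/mol, with the 4-pyridyl member the lower. In a conductor-like polarizable continuum model of acetonitrile the 4-pyridyl member shows a reaction energy of -9.6 kcal/mol, the dimethoxymethyl member one of -4.4 kcal/mol; the two differ by 5.2 kcal/mol, with the 4-pyridyl member the lower. The dimethoxymethyl member's reaction energy less the 4-pyridyl member's equals the energy of an exchange on paper, in which the dimethoxymethyl member's reaction runs forwards and the 4-pyridyl member's backwards. The 4-pyridyl member's reaction energy shifts by +0.9 kcal/mol between the gas phase and the conductor-like model of acetonitrile; the dimethoxymethyl member's shifts by +2.4 kcal/mol: the difference goes from +3.7 kcal/mol to +5.2 kcal/mol, a change of 1.5 kcal/mol. For 196 counted pairs from 185 reactions of the class, a reaction energy shifts by 1.9 kcal/mol in the median, a difference by 0.4 kcal/mol (sizes only); eight in ten differences change by 0.7 kcal/mol at most; a lower member can be named in the gas phase in 145 pairs: in the conductor-like model of acetonitrile the same member is lower in 135, the other in none, and the call is too close in 10; the pairs counted for the class include this pair. Given a further pair from this class, the difference in the conductor-like model of acetonitrile can be put equal to the one in the gas phase, a rule that is off by 0.7 kcal/mol or less eight times out of ten; the ranking is kept in 135 of 145 ranked pairs; one reaction energy alone shifts by 1.9 kcal/mol in the median, at least double the 0.4 kcal/mol of a difference; the accuracy of the continuum model is not what these counts test. Carried over unchanged, this pair's difference would be off by 1.5 kcal/mol, outside the 0.7 kcal/mol allowed; the ranking is the same both times: the 4-pyridyl member lies lower in the gas phase and in the conductor-like model of acetonitrile.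

How often such an estimate holds was counted on some computed cases of the class; for further cases it may hold less often.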